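Which bonds have to be made and broken here? You can read them off `FC(F)(F)[C:2]#[C:7][CH2:3][O:8][S:5]c1ccccc1>>FC(F)(F)[C:2](=[C:7]=[CH2:3])[S@:5](c1ccccc1)=[O:8]`: C2-S5 has to form and C3-O8 has to break. As drawn, from left to right, this step is a [2,3]-sigmatropic rearrangement of a propargylic sulfenate to an allenyl sulfoxide.

What do you have on the left? The propargylic sulfenate. Start at C2, which carries the trifluoromethyl group and is joined by a triple bond to C7. C7 is joined to the methylene carbon C3, and C3 carries O8. O8 is joined by a single bond to S5, and S5 carries a phenyl group, which gives sulfur two neighbours on this side.

And on the right? The allenyl sulfoxide. C7 stands at the centre of the allene, with a double bond to C2 on one side and a double bond to C3 on the other. C3 is now a methylene end with two hydrogens, and it has lost its oxygen. C2 bears the trifluoromethyl group and S5. Sulfur has three neighbours here: C2, O8 and the phenyl carbon. The drawing gives S5 a defined configuration, and O8 is bonded to sulfur alone.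

Now count along the atoms from C2 through C7, C3 and O8 to S5. The new bond joins the two ends of that run of five atoms. What of the bonds in between? C7-C3 rises to a double bond, and O8-S5 rises to a double bond. C2-C7 is drawn triple on the left and double on the right.

The energies are electronic, in the gas phase; the geometries come from B3LYP-D3(BJ)/def2-SVP and stay the same at both levels; a reaction energy is the difference between the reactant and the product, each at its lowest located minimum. This step's reaction energy is 5.1 kcal/mol at B3LYP-D3(BJ)/def2-SVP and -6.6 kcal/mol at B3LYP-D3(BJ)/def2-TZVP; that is a shift of -11.7 kcal/mol; the reaction energy's sign turns between the two levels. Within the class, over 138 counted steps, the shift has a median of -11.8 kcal/mol, eight of ten from -13.0 kcal/mol to -11.2 kcal/mol; this step, one of those counted, lies inside that span. For a further step of this class, take 11.8 kcal/mol off its reaction energy at B3LYP-D3(BJ)/def2-SVP to estimate the one at B3LYP-D3(BJ)/def2-TZVP; 1.2 kcal/mol is the margin, as far as that span reaches from the median; the margin is on the shift between the two levels alone, not on how accurate either level is. This step by the rule: 5.1 kcal/mol less 11.8 kcal/mol comes to -6.7 kcal/mol, where B3LYP-D3(BJ)/def2-TZVP gives -6.6 kcal/mol; the difference, 0.1 kcal/mol, is inside the margin; without the median shift the two values lie 11.7 kcal/mol apart.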